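Question: for the step `COC[CH2:9][C:5]Cl>>COC/[CH:9]=[CH:5]\Cl`, which bonds change between which atoms, and what barrier does the step have in two calculations on one set of geometries?

The reacting atoms are C5 and C9, and H9 is the atom that changes its partner between them. C5 is the carbene carbon of the reactant: it carries a chlorine atom and is bonded to C9, it has two neighbours in all, and no hydrogen stands on it. C9, its direct neighbour, is a methylene carbon: it bears H9, a second hydrogen and a methoxymethyl group. In that group a further methylene carbon links C9 to the oxygen, and a methyl group stands on the other side of the oxygen.

As drawn, from left to right, this step is a 1,2-shift of hydrogen in a singlet carbene.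

Reactant and product are isomers, and the step takes place within one molecule. The bond H9-C9 breaks and the new bond H9-C5 forms. C9-C5, a single bond in the reactant, rises to a double bond. C9 goes from four neighbours to three, and C5 from two neighbours to three. The carbon-chlorine bond, the second hydrogen on C9 and all the bonds of the methoxymethyl group stay as drawn on both sides of the arrow. The product `COC/[CH:9]=[CH:5]\Cl` is an alkene: C5 now bears the chlorine and the former H9, and as drawn the chlorine and the methoxymethyl group stand on the same side of the new double bond.

Barriers from the reactant at its lowest located minimum, in electronic energy, in the gas phase, on geometries optimised at B3LYP-D3(BJ)/def2-SVP.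

Between B3LYP-D3(BJ)/def2-SVP and ωB97M-V/def2-TZVP this step's barrier moves by -0.8 kcal/mol: from 9.4 kcal/mol to 8.6 kcal/mol.

Among the 117 steps of its class computed alike the median move is +0.8 kcal/mol; between -0.7 kcal/mol and +2.2 kcal/mol lie eight of ten: this step lies under the lower end of that span.

What to allow for on a next step of this class computed alike: 1.5 kcal/mol around the barrier at B3LYP-D3(BJ)/def2-SVP with the class's median added, as in eight of ten or more of these steps.

For this step the sum is 10.2 kcal/mol and the barrier at ωB97M-V/def2-TZVP 8.6 kcal/mol: 1.6 kcal/mol apart, outside the allowance; with nothing added the two barriers lie 0.8 kcal/mol apart; this step is itself among the 117 steps counted.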